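I start with the bonds, reading them off the drawing `C/[CH:1]=[CH:6]/[CH2:4][SiH2:2]C1CC1>>C[C@H:1]([CH:6]=[CH2:4])[SiH2:2]C1CC1`: Si2-C1 has to form and Si2-C4 has to break. As drawn, from left to right, this step is a 1,3-silyl shift of an allylsilane. C4 is the methylene end, bonded to silicon in the reactant. C1 carries the methyl group. Silicon keeps its two hydrogens and its cyclopropyl group. In the same step, C4-C6 rises to a double bond and C6-C1 drops to a single bond. So silicon moves from C4 to C1.

Now the open questions. How many stages does the path have? How long are the two bonds to silicon at the saddle point? How far has each one come? How high is the climb?

I take the path itself now. The path runs in one stage. For scale, I fix the two ends. The reactant has an Si2-C4 distance of 1.90 Å at the reactant end of the path. The product has an Si2-C1 distance of 1.91 Å at the product end of the path. Between them, the optimised saddle point has Si2-C1 at 2.31 Å and Si2-C4 at 2.33 Å at the transition state.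

Next, progress. The charges are IAO charges and the bond orders are of Wiberg's kind, in the IAO basis, at B3LYP-D3(BJ)/def2-SVP. At the saddle point I read an Si2-C1 bond order of 0.28 at the transition state and an Si2-C4 bond order of 0.26. Which of the two bonds has moved further? At the transition state, Si2-C4 is further along than Si2-C1. In figures, Si2-C1 stands at 30% of its change in bond order at the transition state, and Si2-C4 stands at 72% of its change in bond order. Where between reactant and product does this structure lie? The saddle point is central.

What happens to the charge on the carbon that receives silicon? The reactant has a charge of -0.14 e on C1 at the reactant end of the path, and the saddle point has a charge of -0.26 e on C1 at the transition state. And silicon itself? I compare the same two points: the reactant has a charge of 0.80 e on Si2 at the reactant end of the path, and the saddle point has a charge of 0.88 e on Si2 at the transition state.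

Only now do I turn to the energy. Energies are given in enthalpy at ωB97X-D/def2-SVP//B3LYP-D3(BJ)/def2-SVP in the gas phase, unless something else is named, and a barrier is counted from the minimum at the reactant end of the path. For the climb, the calculation gives a 47.1 kcal/mol barrier in enthalpy above the minimum at the reactant end of the path at ωB97X-D/def2-SVP//B3LYP-D3(BJ)/def2-SVP in the gas phase. Where does the step end? The path closes with a reaction energy in enthalpy between the minima at the two ends of the path at ωB97X-D/def2-SVP//B3LYP-D3(BJ)/def2-SVP in the gas phase that comes to 4.0 kcal/mol.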